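`F/[CH:6]=[CH:8]/[CH:1]=[CH:9]\[CH:5]=[CH:2]/[CH2:10]c1ccccc1`

You have one bond to make, H10-C6, and one bond to break, H10-C10, in this reaction: `F/[CH:6]=[CH:8]/[CH:1]=[CH:9]\[CH:5]=[CH:2]/[CH2:10]c1ccccc1>>F[CH2:6]\[CH:8]=[CH:1]/[CH:9]=[CH:5]\[CH:2]=[CH:10]/c1ccccc1`. The step drawn here, read from left to right, is a [1,7]-sigmatropic hydrogen shift.

What is the reactant? It is an open chain of seven carbons, C6, C8, C1, C9, C5, C2 and C10, with a fluorine at one end and a phenyl ring at the other. Three double bonds stand in that chain: C6-C8, C1-C9 and C5-C2. Read the drawing with care: the fluorine and the rest of the chain lie trans across C6-C8, whereas C1-C9 and C5-C2 are both cis.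

What sits at the two reacting carbons? C6 is a double-bonded carbon that carries the fluorine and one hydrogen. C10 is a saturated carbon that carries the phenyl ring and two hydrogens, and H10 is one of those two.

Now read the chain from the C10 end. H10-C10 breaks, and C10-C2 rises to a double bond. C2-C5 drops to a single bond, and C5-C9 rises to a double bond. C9-C1 drops to a single bond, and C1-C8 rises to a double bond. C8-C6 drops to a single bond, and H10-C6 forms.

And the product? C6 is now a saturated carbon bearing the fluorine and two hydrogens, the former H10 among them. C10 bears one hydrogen and the phenyl ring, and it is double-bonded to C2. The new double bonds C1-C8, C5-C9 and C2-C10 are all cis as drawn.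

On geometries from B3LYP-D3(BJ)/def2-SVP throughout: electronic energies in the gas phase, with barriers from the reactant at its lowest located minimum. This step's barrier reads 28.0 kcal/mol at B3LYP/def2-SVP and 21.7 kcal/mol at B3LYP-D3(BJ)/def2-SVP, a move by -6.3 kcal/mol. That move has a median of -2.5 kcal/mol in its class (210 steps computed alike) and runs from -4.8 kcal/mol to -1.0 kcal/mol in eight of ten: this step lies under the lower end of that span. In eight of ten or more of these steps the class's median, added to the barrier at B3LYP/def2-SVP, gave the barrier at B3LYP-D3(BJ)/def2-SVP to within 2.3 kcal/mol: on a next step of the class computed alike allow for that much. For this step the sum is 25.5 kcal/mol and the barrier at B3LYP-D3(BJ)/def2-SVP 21.7 kcal/mol: 3.8 kcal/mol apart, outside the allowance; without the median added the miss is 6.3 kcal/mol; this step is one of the 210 steps counted.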